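Note to self: start from the drawings. The two partners are `[CH:2]#[N+:8][NH-:1]` and `CC(C)(C)O[C:3](C)=[CH2:5]`. In the first, C2 is a terminal carbon with one hydrogen, N8 in the middle holds the formal plus charge, and N1 at the other end holds the formal minus charge and one hydrogen. Neither end has a substituent. In the second, the double bond runs between C3 and C5. C3 carries a methyl group and the oxygen of a tert-butoxy group, and C5 is a bare methylene end. So one end of this double bond has two substituents and the other has only hydrogens.

Two pairings are open, and each closes a five-membered ring. The path named substituted carbon at nitrogen is `[CH:2]#[N+:8][NH-:1].CC(C)(C)O[C:3](C)=[CH2:5]>>CC(C)(C)O[C@@:3]1(C)[NH:1][N:8]=[CH:2][CH2:5]1`: C2-C5 forms, N1-C3 forms, and the product is `CC(C)(C)O[C@]1(C)CC=NN1`. The path named substituted carbon at carbon is `[CH:2]#[N+:8][NH-:1].CC(C)(C)O[C:3](C)=[CH2:5]>>CC(C)(C)O[C@:3]1(C)[CH:2]=[N:8][NH:1][CH2:5]1`: C2-C3 forms, N1-C5 forms, and the product is `CC(C)(C)O[C@:3]1(C)[CH:2]=[N:8][NH:1][CH2:5]1`. In both, the bond between C3 and C5 drops to a single bond, and the ring has a carbon-nitrogen double bond between C2 and N8.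

The forecaster reasoned that the oxygen and the methyl on C3 would leave C5 as the electron-rich end carrying the larger lobe of the alkene's highest occupied orbital. It reasoned that the empty orbital of the dipole would have its larger lobe on C2. The forecaster expected that this would make C2 to C5 and N1 to C3 the matched pairing. The forecaster expected that the substituted carbon at nitrogen path would have the lower barrier. The gap should be clear but not enormous, since the unsubstituted dipole would have nothing to sharpen its orbital asymmetry.

Unless something else is named, barriers are counted from the separated molecules and given in electronic energy, in the gas phase, at ωB97M-V/def2-TZVP//B3LYP-D3(BJ)/def2-SVP. On the direction of the gap, the blind forecast that the substituted carbon at nitrogen path would have the lower barrier holds: the barrier in electronic energy above the separated molecules at ωB97M-V/def2-TZVP//B3LYP-D3(BJ)/def2-SVP in the gas phase on the substituted carbon at nitrogen path, 9.1 kcal/mol, is lower than that on the substituted carbon at carbon path, 14.9 kcal/mol. The blind forecast of 3.5 kcal/mol for the gap by which the substituted carbon at nitrogen path would lie below the other, both barriers taken in electronic energy above the separated molecules at ωB97M-V/def2-TZVP//B3LYP-D3(BJ)/def2-SVP in the gas phase, came out 2.3 kcal/mol too small. In the calculation, the substituted carbon at nitrogen path is favoured over the substituted carbon at carbon path, of the paths computed, and the barrier in electronic energy above the separated molecules at ωB97M-V/def2-TZVP//B3LYP-D3(BJ)/def2-SVP in the gas phase of the substituted carbon at carbon path lies 5.8 kcal/mol above that of the substituted carbon at nitrogen path. Next to these stands a second pair: the barrier in electronic energy above the separated molecules at B3LYP-D3(BJ)/def2-SVP in the gas phase on the substituted carbon at nitrogen path, 4.5 kcal/mol, is lower than that on the substituted carbon at carbon path, 11.1 kcal/mol. Then the products: the reaction energy in electronic energy between the separate, relaxed molecules of the two sides at ωB97M-V/def2-TZVP//B3LYP-D3(BJ)/def2-SVP in the gas phase on the substituted carbon at nitrogen path, -67.2 kcal/mol, is lower than that on the substituted carbon at carbon path, -60.3 kcal/mol.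

Now the saddle points. At both, the reacting atoms form a ring of five atoms. Bond orders are Wiberg bond orders in the IAO basis and charges are IAO charges, at B3LYP-D3(BJ)/def2-SVP. How far have the forming bonds come? The transition state is early in both paths, and the mean share of their change in bond order that the two forming bonds have made at the transition state of the substituted carbon at carbon path, 28%, is larger than that at the transition state of the substituted carbon at nitrogen path, 21%. How evenly do they form? The synchronicity at the transition state of the substituted carbon at carbon path, 0.92, is larger than that at the transition state of the substituted carbon at nitrogen path, 0.51. Looking inside the pair, at the transition state of the substituted carbon at nitrogen path, C2-C5 is further along than N1-C3.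

Charges next, starting on the dipole carbon: the charge on C2 at the transition state of the substituted carbon at nitrogen path, -0.17 e, is more negative than that at the transition state of the substituted carbon at carbon path, -0.14 e. The alkene carbons carry 0.27 e on C3 at the transition state of the substituted carbon at nitrogen path and -0.38 e on C5. Across the fork they carry 0.20 e on C3 at the transition state of the substituted carbon at carbon path and -0.35 e on C5. The nitrogen end comes next: the charge on N1 at the transition state of the substituted carbon at carbon path, -0.36 e, is more positive than that at the transition state of the substituted carbon at nitrogen path, -0.44 e. Does the charge on N1 at the transition state go along with the barrier here? In this pair the lower barrier in electronic energy above the separated molecules at ωB97M-V/def2-TZVP//B3LYP-D3(BJ)/def2-SVP in the gas phase goes with the more negative charge on N1 at the transition state.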